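A: Take `C=[CH:4][O:1][C:3](=O)[N:9](C)O>>C=[CH:4][N:9](C)O.O=[C:3]=[O:1]`. The forecaster thought of a carbon dioxide extrusion from a single molecule, with the vinyl group passing from O1 to N9.

B: Read the structure for me. What is attached to what?

A: C4 is the inner carbon of the vinyl group and is bonded to O1. O1 is joined to the carbonyl carbon C3, and C3 to N9, which carries a methyl and a hydroxy group. C4-O1 breaks, N9-C3 breaks, N9-C4 forms, and C3-O1 rises to a double bond. The reacting atoms C4, O1, C3 and N9 make a ring of four atoms.

B: What did the forecaster make of that ring when it came to the barrier?

A: It reasoned that a four-centre array would overlap poorly. The forecaster thought the hydroxy group would lower the nucleophilicity of N9. It argued that the vinyl carbon C4 should be a modest acceptor. The forecaster reasoned that the forming carbon dioxide should assist the cleavage of N9-C3. The forecaster judged that this help would only partly offset the costs.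

B: And the geometry of the saddle point?

A: The forecaster expected C4-O1 to be stretched well beyond a normal single bond. It reasoned that the two partial bonds to the migrating carbon should be comparable in a four-centre shift. It assumed that N9-C4 would be stretched to a similar extent.

B: What about the position along the path?

A: The forecaster expected bond breaking and bond making to be balanced, with the carbon dioxide only partly formed. It concluded that the transition state should lie centrally between the two ends.

B: Now the calculation. Where do the two breaking bonds begin?

A: The optimised structure has a C4-O1 distance of 1.37 Å at the reactant end of the path and an N9-C3 distance of 1.39 Å.

B: Then the new bond, N9-C4.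

A: The calculation has an N9-C4 distance of 1.39 Å at the product end of the path and an N9-C4 distance of 1.65 Å at the transition state. The forecast of 2.05 Å for N9-C4 was 0.40 Å too long.

B: And C4-O1, on its way out?

A: In the same geometry it stands at a C4-O1 distance of 1.70 Å. The forecast of 1.95 Å for C4-O1 was 0.25 Å too long. The remaining bond comes in with an N9-C3 distance of 1.53 Å.

B: Distances aside, how far has each bond come?

A: Charges are IAO charges and bond orders are Wiberg bond orders in the IAO basis, at B3LYP-D3(BJ)/def2-SVP. The calculation assigns a bond order of 0.70 for N9-C4 at the transition state, a bond order of 0.56 for C4-O1 and a bond order of 0.76 for N9-C3. Alongside these stands a bond order of 1.27 for C3-O1. N9-C4 has made 62% of its change in bond order, and C4-O1 has made 45% of its change in bond order. N9-C3 has made 31% of its change in bond order. By this measure bond making runs ahead of bond breaking, where the forecaster expected a balance. The three forming and breaking bonds have made 46% of their change in bond order on average.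

B: Where on the path does that put the saddle point?

A: The blind forecast that the transition state would be central holds: the transition state is central.

B: What motion carries the molecule across?

A: The optimised saddle point has a single imaginary frequency of 558i cm-1. C4-O1 makes up 69% of the stretching of the three forming and breaking bonds in the imaginary mode, and N9-C4 makes up 25% of the stretching of the three forming and breaking bonds in the imaginary mode.

B: And the charges on the nitrogen and the oxygen?

A: The nitrogen appears as N9 with a charge of -0.07 e at the reactant end of the path and N9 with a charge of 0.12 e at the transition state. For the oxygen the pair is O1 with a charge of -0.30 e at the reactant end of the path and O1 with a charge of -0.39 e at the transition state.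

B: That leaves the energy.

A: Unless something else is named, an energy here is an electronic energy at ωB97M-V/def2-TZVP on geometries from B3LYP-D3(BJ)/def2-SVP in the gas phase, and a barrier is counted from the minimum at the reactant end of the path. The whole step comes with a reaction energy in electronic energy between the minima at the two ends of the path at ωB97M-V/def2-TZVP//B3LYP-D3(BJ)/def2-SVP in the gas phase that comes to -17.8 kcal/mol.

B: How high is the climb?

A: On the geometries optimised at B3LYP-D3(BJ)/def2-SVP, the saddle point's and those of the minima on both sides, the barrier in electronic energy above the minimum at the reactant end of the path in the gas phase comes to 43.1 kcal/mol at B3LYP-D3(BJ)/def2-SVP, 44.2 kcal/mol at M06-2X/def2-TZVP and 41.2 kcal/mol at ωB97M-V/def2-TZVP. The blind forecast of 44.0 kcal/mol for the barrier in electronic energy above the minimum at the reactant end of the path at ωB97M-V/def2-TZVP//B3LYP-D3(BJ)/def2-SVP in the gas phase was 2.8 kcal/mol too high.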